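On seeing `Cc1cc(OC(C)(C)C)c[c:2]([N:7]=[N+:3]=[N-:1])[n:5]1>>Cc1cc(OC(C)(C)C)c[c:2]2[n:7][n:3][n:1][n:5]12`, the forecaster thought of the ring nitrogen N5 and its lone pair reaching for the azide end N1.

The drawing settles what must change. The azide chain N7, N3, N1 hangs on C2, and C2 is bonded to N5. A methyl group stands on the other ring carbon next to N5, and the tert-butoxy group stands para to N5. The bond N5-N1 forms and no drawn bond breaks, so the chain becomes part of a new ring, which holds C2, N7, N3, N1 and N5. The product carries a five-membered ring fused to the six-membered one. As drawn, from left to right, this step is an azide-tetrazole ring closure.

Where on the path should the transition state lie? The forecaster reasoned that a strongly exothermic closure would come early. It thought a small rotation and bend should bring N1 within reach of N5. It expected a long forming bond at that point.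

What should the climb cost? The forecaster argued that the ring nitrogen would be well placed for attack. It reasoned that the tert-butoxy group would feed electron density into the ring and make N5 more nucleophilic. It judged that the methyl group beside N5 would add little. It expected these donors to trim the barrier.

How high is the climb, then? Energies are given in electronic energy at ωB97M-V/def2-TZVP//B3LYP-D3(BJ)/def2-SVP in the gas phase and a barrier is counted from the minimum at the reactant end of the path, unless something else is named. On this path the calculation gives a barrier that comes to 19.0 kcal/mol above the minimum at the reactant end of the path, in electronic energy at ωB97M-V/def2-TZVP//B3LYP-D3(BJ)/def2-SVP in the gas phase. The blind forecast of 20.0 kcal/mol for the barrier in electronic energy above the minimum at the reactant end of the path at ωB97M-V/def2-TZVP//B3LYP-D3(BJ)/def2-SVP in the gas phase proved 1.0 kcal/mol too high, which counts as a hit.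

And what separates the two ends of the path? Here the calculation arrives at a -5.9 kcal/mol reaction energy between the minima at the two ends of the path, in electronic energy at ωB97M-V/def2-TZVP//B3LYP-D3(BJ)/def2-SVP in the gas phase.

How far apart are N5 and N1 at the top of the climb? The optimised structure has an N5-N1 distance of 2.01 Å at the transition state. The forecast of 2.15 Å for N5-N1 proved 0.14 Å too long, which counts as a hit. The closed ring, for comparison, has an N5-N1 distance of 1.36 Å at the product end of the path.

There remains the look of the transition state itself: how far has it moved from the azide toward the ring? Bond orders are Wiberg bond orders in the IAO basis and charges are IAO charges, at B3LYP-D3(BJ)/def2-SVP. The ring nitrogen carries a charge of -0.35 e on N5 at the reactant end of the path, then a charge of -0.22 e on N5 at the transition state. The azide end carries a charge of -0.14 e on N1 at the reactant end of the path, then a charge of -0.08 e on N1 at the transition state. Among the bonds of the new ring the calculation finds N5-N1 with a bond order of 0.42, C2-N7 with a bond order of 1.15 and N3-N1 with a bond order of 2.10. N5-N1 has made 35% of its change in bond order. The path runs in one stage. The blind forecast that the transition state would be early holds: this is an early transition state.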